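On seeing `O=[C:4]=[CH2:2].[H]/N=[CH:5]\[CH3:8]>>[H]/N=[CH:5]\[CH2:2][C:4](=O)[CH3:8]`, the forecaster thought of a group transfer through a ring of four atoms. In the drawn structures C8 leaves C5 and ends up on C4, and C2 comes to be bonded to C5. C2-C5 forms. C8-C4 forms. C8-C5 breaks, and C2-C4 drops to a single bond. In the product a chain runs from C5 through C2 to C4, and C4 carries the oxygen and C8. The reacting atoms C2, C4, C5 and C8 make up the ring. Partner A is `[H]/N=[CH:5]\[CH3:8]`, which bears C5 and C8, and partner B is `[CH2:2]=[C:4]=O`, which bears C2 and C4.

The forecaster reasoned that C4 would be strongly electrophilic and would welcome the migrating carbon. It reasoned that C2 would then turn nucleophilic toward C5. The forecaster judged the methyl group a poor migrating group. It thought that a saturated carbon would have to slide between two centres while its bond to C5 was largely broken. The forecaster expected a demanding step for that reason. At the transition state both new bonds should stand at intermediate lengths, and the breaking bond should be appreciably stretched. The forecaster reasoned that C2-C5 would be the shorter contact because C2 would reach C5 easily as a planar unsaturated carbon. It reasoned that C8 would have to pass through a nearly symmetric bridging position between C5 and C4. The forecaster concluded that the transition state would be central.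

The height of the step comes first. For the energies, the level is M06-2X/def2-TZVP//B3LYP-D3(BJ)/def2-SVP in the gas phase and the energies are given in electronic energy, unless something else is named; a barrier is counted from the separated molecules. Keeping the structures of the saddle point and of the minima on both sides as B3LYP-D3(BJ)/def2-SVP gave them, the barrier in electronic energy above the separated molecules in the gas phase is 70.8 kcal/mol at B3LYP-D3(BJ)/def2-SVP, 76.2 kcal/mol at ωB97M-V/def2-TZVP and 74.6 kcal/mol at M06-2X/def2-TZVP. The blind forecast of 60.0 kcal/mol for the barrier in electronic energy above the separated molecules at M06-2X/def2-TZVP//B3LYP-D3(BJ)/def2-SVP in the gas phase lies 14.6 kcal/mol under the calculated value. For the two partners, the 60.5 kcal/mol of electronic energy to distort partner A, the 22.8 kcal/mol of electronic energy to distort partner B and the electronic interaction energy of -12.5 kcal/mol between them add up to the barrier of 70.8 kcal/mol in electronic energy above the separated molecules at B3LYP-D3(BJ)/def2-SVP in the gas phase.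

The geometry of the saddle point comes next. The optimised structure has C2-C5 measuring 2.53 Å at the transition state; the forecast of 2.15 Å for C2-C5 is 0.38 Å shorter than the calculated value. The second new contact appears as C8-C4 measuring 1.87 Å. The forecast of 2.20 Å for C8-C4 is 0.33 Å longer than the calculated value. The guess that C2-C5 would be the shorter contact does not hold: C8-C4 is the shorter of the two. Within partner A, the path takes us from C8-C5 measuring 1.50 Å at the reactant end of the path to C8-C5 measuring 2.04 Å at the transition state.

Bond orders and charges say how far the change has gone, and charges are IAO charges and bond orders are Wiberg bond orders in the IAO basis, at B3LYP-D3(BJ)/def2-SVP. The saddle point shows C2-C5 with a bond order of 0.17 at the transition state, C8-C4 with a bond order of 0.50 and C8-C5 with a bond order of 0.39. Within partner B, the structure has C2-C4 with a bond order of 1.47. Expressed as progress, C2-C5 has covered 17% of the way to its product bond order, C8-C4 has covered 50% of the way to its product bond order, and C8-C5 has covered 62% of the way to its product bond order. On average the three forming and breaking bonds stand at 43% of their change in bond order, and the structure carries a synchronicity of 0.69 at the transition state. Between the two molecules, partner A has given up 0.25 e of charge at the transition state, and partner B has taken up 0.25 e of charge at the transition state. On the frontier orbitals, the gap from the HOMO of partner A to the LUMO of partner B at B3LYP-D3(BJ)/def2-SVP, 6.0 eV, is smaller than the gap from the HOMO of partner B to the LUMO of partner A at B3LYP-D3(BJ)/def2-SVP, 6.7 eV. Along the path the bonds change in one stage. On the position of the saddle point along the path, the blind forecast that the transition state would be central holds: the saddle point is central.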